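`[H]/N=C(/C)[N:2]=[C:7]=C.[CH4:3]`

The bonds to be made and broken run between the named atoms C3, H3, N2 and C7, and you read them off this drawing: `[H]/N=C(/C)[N:2]=[C:7]=C.[CH4:3]>>[H]/N=C(/C)[NH:2][C:7](=C)[CH3:3]`. A carbon-carbon bond forms, a hydrogen-nitrogen bond forms, a carbon-hydrogen bond breaks and a carbon-nitrogen double bond becomes a single bond: this step and the other members of its class, steps that start from two molecules, taken from a public data set and computed anew, share this pattern of bonds. Membership goes by the changing bonds and by which of them share an atom, not by what else the molecules bear; the largest member has 10 non-hydrogen atoms.

What are the two molecules? The first ends in two cumulated double bonds: N2 is doubly bonded to C7, and C7 is doubly bonded in turn to a methylene end, with no hydrogen of its own. On its other side, N2 has a single bond to a carbon that bears a methyl group and a double bond to an imine nitrogen with its hydrogen. The second molecule is methane, and two of its atoms react: the carbon C3 and H3, one of its four hydrogens.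

Now, where does each atom go? C3-H3 breaks. H3 goes to N2, where N2-H3 is a new bond, and C3 goes to C7, where C3-C7 is a new bond. N2-C7 drops to a single bond. At the saddle point, the reacting atoms C3, H3, N2 and C7 form a ring of four atoms. And what is new in the product? N2 now bears the former H3, and C7 now bears C3 as a methyl group beside its methylene end.

In this class two molecules meet at the saddle point; its barriers here are measured from the separated molecules, at B3LYP-D3(BJ)/def2-SVP, gas phase, on that level's own geometries and harmonic frequencies. No vibration is ever at rest; what all of them keep at absolute zero is the zero-point energy, and its change enters the barrier. This step's barrier: 74.5 kcal/mol in electronic energy, 73.5 kcal/mol with zero-point energy; the correction is -1.0 kcal/mol. Among 75 steps of this class the correction runs from -2.5 kcal/mol to -0.5 kcal/mol in four cases of five, with -1.8 kcal/mol as its median; the step told here lies inside that range. The rule to carry over: electronic barrier less 1.8 kcal/mol gives the barrier with zero-point energy, within 1.3 kcal/mol for at least four in five counted steps. For this step the median correction gives 72.7 kcal/mol, the computed barrier 73.5 kcal/mol: a gap of 0.8 kcal/mol, inside the margin.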